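All the forecaster could see was the drawing of the step, the level, the medium and the question; it had no number from the calculation. The drawing is `C/[N:9]=[CH:7]/[CH:3]=[C:6](/c1ccc(C(F)(F)F)cc1)[CH3:1]>>C[NH:9]/[CH:7]=[CH:3]\[C:6](c1ccc(C(F)(F)F)cc1)=[CH2:1]`. On the left, C1 is a methyl carbon on C6, C6 also carries the aryl ring with its trifluoromethyl group, C3 links C6 to C7, and C7 is the imine carbon, double-bonded to N9, which carries a methyl group of its own. H1 is one of the three hydrogens on C1. On the right, the former H1 sits on N9 and C1 has become a methylene end. The H1-C1 bond breaks and the H1-N9 bond forms. C6-C3 drops to a single bond, C7-N9 drops to a single bond, C1-C6 rises to a double bond and C3-C7 rises to a double bond.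

The step drawn here, read from left to right, is a [1,5] sigmatropic shift of hydrogen from a methyl group, cis to the imine carbon and facing the lone pair of nitrogen, to the nitrogen of a 1-azadiene, giving a dienamine.

The forecaster pictured H1 crossing from C1 to N9 inside a closed ring of atoms. The forecaster reasoned that the carbon-hydrogen bond would have to stretch before the new nitrogen-hydrogen bond gave anything back. It judged that the same kind of shift in an all-carbon chain would serve as the yardstick for the barrier. It thought the nitrogen end and the aryl conjugation should trim the figure from that yardstick. The forecaster expected the two ends of the path to sit close in energy, and it concluded that the transition state should fall near the middle. It pictured H1 roughly midway between C1 and N9, and it guessed a figure for each of those two lengths.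

Now the computed path. Along the path the bonds change in one stage. The saddle point on it has a single imaginary frequency of 1802i cm-1. H1-N9 makes up 51% of the stretching of the two forming and breaking bonds in the imaginary mode, and H1-C1 makes up 49% of the stretching of the two forming and breaking bonds in the imaginary mode.

Start at the carbon the hydrogen leaves. The path has H1-C1 measuring 1.10 Å at the reactant end of the path and H1-C1 measuring 1.40 Å at the transition state. The forecast of 1.38 Å for H1-C1 came out 0.02 Å too short, which counts as a hit. At nitrogen the optimised structures show H1-N9 measuring 1.02 Å at the product end of the path and H1-N9 measuring 1.31 Å at the transition state. The forecast of 1.32 Å for H1-N9 came out 0.01 Å too long, which counts as a hit.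

Two further measures come next: by bond order is meant the Wiberg bond order in the IAO basis, by charge the IAO charge, at B3LYP-D3(BJ)/def2-SVP. The moving hydrogen is held by a bond order of 0.44 for H1-C1 at the transition state and a bond order of 0.45 for H1-N9. Down the chain, the structure carries a bond order of 1.31 for C1-C6 and a bond order of 1.34 for C3-C7. Beside them stand a bond order of 1.42 for C6-C3 and a bond order of 1.54 for C7-N9.

As for the charges, they run from 0.17 e on H1 at the reactant end of the path to 0.22 e on H1 at the transition state. The carbon end goes from -0.41 e on C1 at the reactant end of the path to -0.46 e on C1 at the transition state. The nitrogen stands at -0.26 e on N9 at the reactant end of the path and -0.26 e on N9 at the transition state.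

How far have the bonds come at the saddle point? H1-C1 has made 53% of its change in bond order, and H1-N9 has made 50% of its change in bond order. The two forming and breaking bonds have made 51% of their change in bond order on average. At the transition state, H1-C1 and H1-N9 are about equally far along, with a synchronicity of 0.96 at the transition state. The blind forecast that the transition state would be central holds: this is a central transition state.

That leaves the energy of the step. The setting, unless another is named: electronic energy, ωB97M-V/def2-TZVP//B3LYP-D3(BJ)/def2-SVP, the gas phase, with a barrier measured from the minimum at the reactant end of the path. Two solvent checks come next. Going from the gas phase to the SMD (solvation model based on density) continuum model of toluene at B3LYP-D3(BJ)/def2-SVP, in electronic energy, moves the barrier, counted from the reactant at its lowest located minimum, by 0.0 kcal/mol: the two values count as about the same. Going from the gas phase to the SMD (solvation model based on density) continuum model of acetonitrile at B3LYP-D3(BJ)/def2-SVP, in electronic energy, moves the barrier, counted from the reactant at its lowest located minimum, by 0.3 kcal/mol: the two values count as about the same.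

Now the height of the climb across the methods tried. Keeping the structures of the saddle point and of the minima on both sides as B3LYP-D3(BJ)/def2-SVP gave them, the barrier in electronic energy above the minimum at the reactant end of the path in the gas phase is 24.4 kcal/mol at B3LYP-D3(BJ)/def2-SVP, 25.8 kcal/mol at B3LYP-D3(BJ)/def2-TZVP, 26.9 kcal/mol at M06-2X/6-311+G(d,p), 26.9 kcal/mol at ωB97X-D/6-311+G(d,p) and 27.8 kcal/mol at ωB97M-V/def2-TZVP. The blind forecast of 33.0 kcal/mol for the barrier in electronic energy above the minimum at the reactant end of the path at ωB97M-V/def2-TZVP//B3LYP-D3(BJ)/def2-SVP in the gas phase came out 5.2 kcal/mol too high.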